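What is attacked here, and at what cost? The forecaster thought of that first on seeing the structures. The step as drawn is `s1[c:9]2c(cc[c:8](Nc3c4c(nccc4)[nH]n3)[cH:5]2)c(C(F)(F)F)n1.[CH3:2]>>[C:8]1(Nc2c3cccnc3[nH]n2)C=Cc2c(ns[c:9]2[C@H:5]1[CH3:2])C(F)(F)F`.

What happens here is an addition of a small carbon radical to a carbon of a six-membered aromatic ring.

What can be read off the drawing? C2 is the methyl carbon. C5 is a ring carbon with one hydrogen, bonded to C8 and C9; C8 carries the amino nitrogen and C9 the ring sulfur. One bond is drawn as new, C5-C2, and the product draws C5-C8 and C9-C5 as single bonds.

The forecaster pictured C5 turning tetrahedral and the unpaired electron spreading over C8 and the fused ring. The main costs should be partial loss of aromatic character and pyramidalisation of C5. Polar effects should be modest for a methyl radical with only a slight nucleophilic tendency. The forecaster reasoned that the amino nitrogen would stabilise the developing radical at C8. The fused isothiazole ring with its trifluoromethyl group should offer further delocalisation and should make the ring somewhat more receptive. A fused bicyclic system should also lose less aromatic stabilisation than benzene. The forecaster concluded that the barrier should lie a little below that of a simple benzene ring. The forecaster pictured an early, reactant-like transition state, and it reasoned that the forming C5-C2 bond would remain long.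

Each of those claims needs a number, and each number needs its terms. On what terms is an energy counted here?

Gas-phase electronic energy is meant, measured from the isolated molecules.

Energies and coordinates were produced by OrbMol v2, a neural network potential.

What is the barrier, then? This step has a 5.7 kcal/mol barrier. The blind forecast of 6.0 kcal/mol for the barrier proved 0.3 kcal/mol too high. The path started from a single initial conformer.

What is the balance between the two sides? The calculation assigns the step a -24.0 kcal/mol reaction energy, between the isolated, relaxed molecules of the two sides.

What happens in the ring around the attacked carbon? Its two ring bonds need checking in each picture. The calculation shows C5-C8 of length 1.38 Å at the start of the path, with a C9-C5 length of 1.40 Å at the reactant end of the path. Then comes C5-C8 measuring 1.41 Å in the transition structure, beside C9-C5 measuring 1.42 Å in the transition structure. The product side has C5-C8 at 1.51 Å at the product end of the path, with C9-C5 of length 1.50 Å at the path's end.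

That leaves the new bond, and the question of how long it is at the saddle point. The optimised product has C5-C2 of length 1.54 Å at the end of the path. For the forming bond the computation yields C5-C2 measuring 2.23 Å in the transition state. The guess of 2.31 Å for C5-C2 came out 0.08 Å too long. The potential aims to copy ωB97M-V/def2-TZVPD. To agree with DFT on like steps, the energy of the separated reactants was raised by four tenths of a kcal/mol.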